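The forecaster thought at once of a six-atom shift on seeing `CN(C)[C:9](=[CH2:8])[O:2][CH2:4]/[CH:6]=[CH:1]/F` go to `CN(C)[C:9]([CH2:8][C@@H:1](F)[CH:6]=[CH2:4])=[O:2]`. I follow that thought and then I check it, item by item.

I read the structures myself. O2 joins C9 to C4. C9 bears the dimethylamino group and a double bond to the methylene end C8. C4 leads to C6, and C6 is doubly bonded to C1, the carbon with the fluorine. In the product C8-C1 forms and O2-C4 breaks. C9-O2 rises to a double bond and C4-C6 rises to a double bond. C8-C9 drops to a single bond and C6-C1 drops to a single bond. The reacting atoms are C8, C9, O2, C4, C6 and C1, a ring of six atoms at the transition state, and its shape is a boat.

Now the forecaster's reasoning. The forecaster reasoned that the dimethylamino group on C9 feeds density toward C8 and supports the growing carbonyl character. It reasoned that this should make the carbon-oxygen bond easier to break and should pull the barrier below that of a plain parent. The forecaster expected the fluorine on C1 to draw density from the allyl end, and it thought that this would retard the new bond somewhat. The forecaster argued that the boat should cost extra energy against a chair, so it expected a barrier raised by that cost. The forming carbon-carbon bond was expected to be still long. The breaking carbon-oxygen bond was expected to be already stretched. The forecaster judged the amide product to be much lower in energy. With bond formation not far along in its view, the forecaster concluded that the transition state would be early.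

That is the forecast. I move to the calculation and take the geometry before anything else.

The saddle point is a true one, with a single imaginary frequency of 457i cm-1. I start with the new bond: the optimised structure has C8-C1 measuring 2.43 Å at the transition state, against C8-C1 measuring 1.53 Å at the product end of the path. On this distance, the blind forecast of 2.35 Å for C8-C1 at the transition state is 0.08 Å shorter than the calculated value and counts as a hit.

Next the bond that goes. It starts with O2-C4 measuring 1.43 Å at the reactant end of the path, and the saddle point shows O2-C4 measuring 1.88 Å at the transition state. The forecast of 2.05 Å for O2-C4 is 0.17 Å longer than the calculated value.

What does the motion across the saddle consist of? In the mode, O2-C4 makes up 61% of the stretching of the two forming and breaking bonds in the imaginary mode, and C8-C1 makes up 39% of the stretching of the two forming and breaking bonds in the imaginary mode.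

Lengths are one gauge. Bond orders are another, and I need a convention for them: the bond orders are of Wiberg's kind, in the IAO basis and the charges are IAO charges, at B3LYP-D3(BJ)/def2-SVP. By that gauge, C8-C1 stands at 28% of its change in bond order at the transition state, and O2-C4 stands at 49% of its change in bond order. I note also that O2-C4 is further along than C8-C1 at the transition state. Then the pair as a whole: on average the two forming and breaking bonds stand at 38% of their change in bond order at the transition state. As to where the saddle point lies along the way, the blind forecast that the transition state would be early holds: this is an early transition state.

The path itself is simple to describe: the path has a single stage.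

Now the energies. I fix the convention once: energies are given in electronic energy at PBE0-D3(BJ)/def2-SVP//B3LYP-D3(BJ)/def2-SVP in the gas phase, unless something else is named, and a barrier is counted from the reactant at its lowest located minimum. The product side comes out with a -36.3 kcal/mol reaction energy in electronic energy between the separate, relaxed molecules of the two sides at PBE0-D3(BJ)/def2-SVP//B3LYP-D3(BJ)/def2-SVP in the gas phase. That leaves the height of the saddle point. The computed climb is a barrier of 23.4 kcal/mol in electronic energy above the reactant at its lowest located minimum at PBE0-D3(BJ)/def2-SVP//B3LYP-D3(BJ)/def2-SVP in the gas phase. For that height, the blind forecast of 29.0 kcal/mol for the barrier in electronic energy above the reactant at its lowest located minimum at PBE0-D3(BJ)/def2-SVP//B3LYP-D3(BJ)/def2-SVP in the gas phase lies 5.6 kcal/mol over the calculated value.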